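`N#CC/[C:4](=[CH:1]\CCC[CH:2]=[CH2:8])[CH:3]=[CH2:9]`

A: Start with what the drawing offers. C4 carries a cyanomethyl group and is bonded to C1 and to C3. C1 is doubly bonded to C4, and C3 is doubly bonded to the methylene end C9, so these four carbons make a diene.

B: And what sits next to C1?

A: A tether of three methylene groups, which runs from C1 to C2. C2 is doubly bonded to the methylene end C8, and besides these two neighbours it carries one hydrogen.

B: And the cyano group?

A: It stands on the methylene attached to C4, and it takes no part in the bonds that change.

B: Then the reaction as drawn, please.

A: `N#CC/[C:4](=[CH:1]\CCC[CH:2]=[CH2:8])[CH:3]=[CH2:9]>>N#CC[C:4]1=[CH:3][CH2:9][CH2:8][C@H:2]2CCC[C@H:1]21`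

B: I read two new bonds, C1-C2 and C9-C8. C4-C3 rises to a double bond. C1-C4 drops to a single bond, C3-C9 drops to a single bond, and C2-C8 drops to a single bond.

A: The product as drawn holds a five-membered ring fused to a six-membered ring. C1 and C2 are the two carbons shared by the rings, and each keeps one hydrogen. C4 and C3 hold the double bond of the ring.

B: What name does the step go by?

A: As drawn, from left to right, this step is an intramolecular Diels-Alder reaction.

B: On what footing do we read the numbers along the path?

A: Unless something else is named, barriers are counted from the minimum at the reactant end of the path and given in electronic energy, in the gas phase, at B3LYP-D3(BJ)/def2-SVP. The charges are IAO charges and the bond orders are of Wiberg's kind, in the IAO basis.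

B: Which atoms do I watch?

A: Take C1 with C2 and C9 with C8: 1% into the stretch of the path in which the bonds change, the electronic energy at B3LYP-D3(BJ)/def2-SVP in the gas phase stands at 9.0 kcal/mol above the minimum at the reactant end of the path; C1-C2 is 2.72 Å long (bond order 0.05), C9-C8 is 2.67 Å long (0.07).

B: Where does the transition state lie?

A: 43% of the stretch of the path in which the bonds change lies before the transition state.

B: How far have the two forming bonds come there?

A: Early or late is judged here by the bond orders: on average the two forming bonds have come 35% of their way at the transition state (early under 40%, late over 60%), which makes it early; the place on the way, in per cent of the stretch, is a second measure. The path has a single stage. The shape at the saddle point is cis.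

B: How high is the saddle point?

A: The climb comes out as a barrier that comes to 19.5 kcal/mol in electronic energy above the minimum at the reactant end of the path at B3LYP-D3(BJ)/def2-SVP in the gas phase. Beside it stands a barrier that comes to 24.4 kcal/mol in electronic energy above the minimum at the reactant end of the path at ωB97M-V/def2-TZVP//B3LYP-D3(BJ)/def2-SVP in the gas phase.

B: And C1-C2 and C9-C8 past the saddle point?

A: 96% into the stretch of the path in which the bonds change, the electronic energy at B3LYP-D3(BJ)/def2-SVP in the gas phase stands at 21.8 kcal/mol below the minimum at the reactant end of the path; C1-C2 is 1.77 Å long (bond order 0.89), C9-C8 is 1.60 Å long (0.97). The point at 96% of that stretch is not the path's end: its energy stands 16.9 kcal/mol above the minimum at the product end of the path. The step has a reaction energy of -38.7 kcal/mol in electronic energy between the minima at the two ends of the path at B3LYP-D3(BJ)/def2-SVP in the gas phase.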